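`CC(=O)OCC1(C)CC[C:6](=[O+:3][O-:7])[CH2:9]C1`

The bond to be made is H9-O7 and the bond to be broken is H9-C9, in the reaction `CC(=O)OCC1(C)CC[C:6](=[O+:3][O-:7])[CH2:9]C1>>CC(=O)OC[C@@]1(C)CC[C:6]([O:3][OH:7])=[CH:9]C1`. As drawn, from left to right, this step is a 1,4-shift of a hydrogen from the syn alkyl group of a carbonyl oxide to its end oxygen. The reactant is built on a ring of six carbon atoms. One ring carbon, C6, carries the carbonyl oxide unit outside the ring: it is double-bonded to O3, which bears the formal positive charge and is singly bonded to O7, the end oxygen with the formal negative charge. C9, a ring neighbour of C6, is a methylene carbon, and H9 is one of its two hydrogens. C9 and O7 are joined through C6 and O3. The ring carbon opposite C6 is quaternary and bears a methyl group and an acetoxymethyl group. In the product, the former H9 is bonded to O7, and C6 bears a hydroperoxide group through O3. C6-O3 drops to a single bond, C9-C6 rises to a double bond within the ring, and C9 bears one hydrogen. The formal charges are gone. In this class one molecule passes through the saddle point; its barriers here are measured from the reactant at its lowest located minimum, at B3LYP-D3(BJ)/def2-SVP, gas phase, on that level's own geometries and harmonic frequencies. To the electronic barrier is added the change in zero-point energy, the energy that a molecule's vibrations keep even at absolute zero. -2.9 kcal/mol: that is the correction of this step, whose barrier is 17.9 kcal/mol in electronic energy and 15.0 kcal/mol with zero-point energy. 63 of this class's steps give a median correction of -2.7 kcal/mol; their middle four fifths span -3.1 kcal/mol to -2.4 kcal/mol; the step told here lies inside that range. With only the electronic barrier of a further step in hand: take off 2.7 kcal/mol, keep 0.4 kcal/mol as margin; at least four of five counted steps lay inside. What the median correction gives here, 15.2 kcal/mol, misses the computed 15.0 kcal/mol by 0.2 kcal/mol: inside the margin.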